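The forecaster had the drawn structures, the list of bonds that change, the level and the medium. It could not see how high any point of the path lay, how long a bond was at the saddle point, or how far any change had gone. The step as drawn is `O=C(C(F)(F)F)[C:2]1=[CH:7][C@H:1]2O[C@@H:8]1[CH:4]=[CH:3]2>>O=C(C(F)(F)F)[c:2]1[cH:7][cH:1]o[cH:8]1.[CH:3]#[CH:4]`.

As drawn, from left to right, this step is a retro-Diels-Alder loss of an alkyne from a 7-oxanorbornadiene to a furan.

What do the structures show? The two bridgeheads, C1 and C8, are joined in three ways: through the oxygen atom, through C3 and C4, and through C7 and C2. The trifluoroacetyl group stands on C2. The bonds C1-C3 and C8-C4 break, and C3 and C4 leave as acetylene. The atoms C1, C7, C2 and C8 stay together with the oxygen atom. On the right of the arrow stands a furan that keeps the trifluoroacetyl group.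

How high should the climb be? The forecaster reasoned that gaining the furan ring would drive the step. It expected that gain to make the step easier than the same fragmentation of an all-carbon bicycle. It thought the cost would lie in breaking ordinary carbon-carbon single bonds. It expected acetylene to be a poor partner that leaves reluctantly. From that balance the forecaster inferred a figure for the barrier.

Which bond should stretch further? The forecaster reasoned that the trifluoroacetyl group would make the two breaking bonds inequivalent. It argued that partial cleavage of C1-C3 would leave electron density at C1 allylic through C7 to C2, with the carbonyl conjugated at the end of that unit. It expected partial cleavage of C8-C4 to help less, with the acyl group on the central carbon of its allyl unit. It concluded that C1-C3 would be the longer bond at the transition state, with C8-C4 somewhat shorter and both within a bonding-type distance.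

What should the saddle point look like? The forecaster pictured the alkyne not yet free and the furan ring only partly flattened. It concluded that the transition state would be central between reactant and products.

Now the climb itself. Unless something else is named, an energy here is an electronic energy at PBE0-D3(BJ)/def2-TZVP on geometries from B3LYP-D3(BJ)/def2-SVP in the gas phase, and a barrier is counted from the reactant at its lowest located minimum. The path has a single stage. With the saddle point and the minima on both sides kept as optimised at B3LYP-D3(BJ)/def2-SVP, the barrier in electronic energy above the reactant at its lowest located minimum in the gas phase comes to 36.0 kcal/mol at B3LYP-D3(BJ)/def2-SVP, 37.9 kcal/mol at B3LYP-D3(BJ)/6-31G(d), 41.2 kcal/mol at ωB97M-V/def2-TZVP, 41.6 kcal/mol at ωB97X-D/def2-TZVP and 40.6 kcal/mol at PBE0-D3(BJ)/def2-TZVP. The blind forecast of 32.0 kcal/mol for the barrier in electronic energy above the reactant at its lowest located minimum at PBE0-D3(BJ)/def2-TZVP//B3LYP-D3(BJ)/def2-SVP in the gas phase came out 8.6 kcal/mol too low.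

Does a surrounding continuum move the barrier? In one test, going from the gas phase to a conductor-like polarizable continuum model of acetonitrile at B3LYP-D3(BJ)/def2-SVP, in electronic energy, moves the barrier, counted from the reactant at its lowest located minimum, by 0.1 kcal/mol, which counts as about the same. In another, going from the gas phase to the SMD (solvation model based on density) continuum model of acetonitrile at B3LYP-D3(BJ)/def2-SVP, in electronic energy, raises the barrier, counted from the reactant at its lowest located minimum, by 1.2 kcal/mol.

What of the two ends of the step? For the balance between them the calculation has a reaction energy in electronic energy between the separate, relaxed molecules of the two sides at PBE0-D3(BJ)/def2-TZVP//B3LYP-D3(BJ)/def2-SVP in the gas phase that comes to 20.5 kcal/mol.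

How far do the breaking bonds stretch? The optimised structures give a C1-C3 distance of 1.55 Å at the reactant end of the path and a C1-C3 distance of 2.32 Å at the transition state. The forecast of 2.25 Å for C1-C3 came out 0.07 Å too short, which counts as a hit.

The other breaking bond comes with a C8-C4 distance of 1.55 Å at the reactant end of the path and a C8-C4 distance of 2.00 Å at the transition state. The forecast of 2.15 Å for C8-C4 came out 0.15 Å too long, which counts as a hit.

What do the electrons do meanwhile? By bond order is meant the Wiberg bond order in the IAO basis, by charge the IAO charge, at B3LYP-D3(BJ)/def2-SVP. The saddle point carries a bond order of 0.32 for C1-C3 at the transition state and a bond order of 0.46 for C8-C4. Around the ring stand a bond order of 1.37 for C1-C7, a bond order of 1.21 for C2-C8 and a bond order of 1.43 for C7-C2. Between the two departing carbons lies a bond order of 2.47 for C4-C3.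

How far along the way does that put the saddle point? C1-C3 stands at 67% of its change in bond order, and C8-C4 stands at 52% of its change in bond order. The two breaking bonds have made 60% of their change in bond order on average. The blind forecast that the transition state would be central holds: the saddle point is central.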